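`C[C:7](=[O:1])[O:4][C@H:2](C(F)(F)F)[CH3:9]`

The carbon C2 carries four groups: the trifluoromethyl group, one hydrogen, the ester oxygen O4 and the methyl carbon C9, with H9 among the hydrogens of C9. The reaction as drawn is `C[C:7](=[O:1])[O:4][C@H:2](C(F)(F)F)[CH3:9]>>C[C:7]([OH:1])=[O:4].FC(F)(F)[CH:2]=[CH2:9]`.

The step drawn here, read from left to right, is an ester pyrolysis (syn elimination of an acid from a carboxylic or carbonic ester).

What is the molecule that reacts? The reactant `C[C:7](=[O:1])[O:4][C@@H:2]([CH3:9])C(F)(F)F` is the acetate ester of a secondary alcohol. Its acetyl part holds C7, which bears a methyl group, a double bond to O1 and a single bond to O4. O4 links C7 to C2, and C2 is a stereocentre as drawn. The atoms O1 and H9 are joined through the chain O1, C7, O4, C2, C9, H9.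

Which bonds break? Two of them do: H9-C9 breaks, and C2-O4 breaks. The ester loses its link between the acetyl part and the carbon chain.

Which bond forms? H9-O1 forms, and it is the one bond between atoms that stand unbonded in the reactant.

Which bonds change order? C9-C2 rises to a double bond and O4-C7 rises to a double bond, while C7-O1 drops to a single bond. The trifluoromethyl group and the methyl group on C7 have no bond on this list.

Which atoms take part at the saddle point? There the reacting atoms form a ring of six atoms: H9, O1, C7, O4, C2 and C9.

What stands on the right? Acetic acid, `C[C:7](=[O:4])[OH:1]`, has a new oxygen-hydrogen bond at O1, and `[CH2:9]=[CH:2]C(F)(F)F` has a new carbon-carbon double bond, with a methylene end at C9 and the trifluoromethyl group on C2.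

B3LYP-D3(BJ)/def2-SVP, gas phase, for energies, geometries and harmonic frequencies alike; in this class one molecule passes through the saddle point, and both barriers count from the reactant at its lowest located minimum.

Added here is the change in zero-point energy, the energy that a molecule's vibrations keep even at absolute zero.

50.8 kcal/mol in electronic energy, 46.3 kcal/mol with zero-point energy: a correction of -4.5 kcal/mol.

208 reactions of the class are counted: their median correction is -4.7 kcal/mol, and four of five run from -5.1 kcal/mol to -4.2 kcal/mol.

Among these reactions a correction of -4.7 kcal/mol brought the electronic barrier to the one with zero-point energy, within a margin of 0.5 kcal/mol, in at least four cases in five.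

Here: 50.8 kcal/mol less 4.7 kcal/mol leaves 46.1 kcal/mol, against 46.3 kcal/mol computed: 0.2 kcal/mol apart, inside the margin.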